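On seeing `c1ccc([N+:7](=[CH2:3])[O-:2])cc1.c1ccc([C:5]#[CH:9])nc1>>c1ccc([N:7]2[CH2:3][CH:9]=[C:5](c3ccccn3)[O:2]2)cc1`, the forecaster thought of a three-atom oxygen-nitrogen-carbon unit closing on a carbon-carbon triple bond to give a five-membered ring. The step drawn here, read from left to right, is a 1,3-dipolar cycloaddition of a nitrone to an alkyne. In the drawing, partner A is `[CH2:3]=[N+:7]([O-:2])c1ccccc1`, which bears O2, C3 and N7, and partner B is `[CH:9]#[C:5]c1ccccn1`, which bears C5 and C9. Two bonds form, C3-C9 and O2-C5. C3-N7 drops to a single bond, and C9-C5 drops to a double bond. The new ring holds O2, N7, C3, C9 and C5, with a phenyl ring on N7 and a pyridyl ring on C5.

The forecaster reasoned from the substituents. It judged that C3 would be open and easy to pyramidalise, with nothing on it but hydrogen. It pictured the pyridyl ring as an electron-poor group that would polarise the triple bond. The bare terminal carbon C9 should then be the more accessible and more electron-poor site for attack by C3. The forecaster expected C3-C9 to be the shorter partial bond at the saddle point, and it expected O2-C5, reaching the substituted carbon, to be the longer one. Both should stay long compared with their final lengths. The forecaster reasoned that a strongly exothermic step would put the saddle point nearer the separated molecules than the ring, and it concluded that the transition state should be early. The forecaster assumed that the barrier would come from distorting both partners into the bent arrangement and from a partial loss of conjugation. It argued that the open carbon C3 and the pyridyl ring should help, while the aryl group on N7 should cost something.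

The optimised saddle point has C3-C9 at 2.13 Å at the transition state. The forecast of 2.20 Å for C3-C9 is 0.07 Å longer than the calculated value and counts as a hit. The second new contact stands at O2-C5 at 2.32 Å. The forecast of 2.40 Å for O2-C5 is 0.08 Å longer than the calculated value and counts as a hit. The finished ring has C3-C9 at 1.51 Å at the product end of the path and O2-C5 at 1.37 Å.

Energies come next, and for them, the level is ωB97M-V/def2-TZVP//B3LYP-D3(BJ)/def2-SVP in the gas phase, the energies are given in electronic energy and a barrier is counted from the separated molecules, unless something else is named. The two sides of the step are separated by a reaction energy that comes to -57.0 kcal/mol in electronic energy between the separate, relaxed molecules of the two sides at ωB97M-V/def2-TZVP//B3LYP-D3(BJ)/def2-SVP in the gas phase. The climb between them comes out as a 7.9 kcal/mol barrier in electronic energy above the separated molecules at ωB97M-V/def2-TZVP//B3LYP-D3(BJ)/def2-SVP in the gas phase. The blind forecast of 14.0 kcal/mol for the barrier in electronic energy above the separated molecules at ωB97M-V/def2-TZVP//B3LYP-D3(BJ)/def2-SVP in the gas phase lies 6.1 kcal/mol over the calculated value.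

What does the saddle point look like in terms of bonding? For this question, by bond order is meant the Wiberg bond order in the IAO basis, by charge the IAO charge, at B3LYP-D3(BJ)/def2-SVP. The new contacts show C3-C9 with a bond order of 0.37 at the transition state and O2-C5 with a bond order of 0.20. Within the starting framework stand C3-N7 with a bond order of 1.36, C9-C5 with a bond order of 2.49 and N7-O2 with a bond order of 1.27. Between the molecules, partner A has given up 0.05 e of charge at the transition state, and partner B has taken up 0.05 e of charge at the transition state. The oxygen atom appears as O2 with a charge of -0.49 e at the reactant end of the path and then as O2 with a charge of -0.43 e at the transition state. Along the path the bonds change in one stage, and along the path O2-C5 lags behind C3-C9. The step has a synchronicity of 0.70 at the transition state. Measured against the ring, C3-C9 has covered 36% of the way to its product bond order at the transition state, and O2-C5 has covered 19% of the way to its product bond order. The two forming bonds have made 27% of their change in bond order on average. The blind forecast that the transition state would be early holds: the saddle point is early.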